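Look at what surrounds the reacting atoms in the reaction as drawn: `C[Se@:8](=[O:1])[CH2:9][CH2:4]C1CC1>>C[Se:8][OH:1].C1CC1[CH:4]=[CH2:9]`. As drawn, from left to right, this step is a selenoxide syn elimination.

Start with the selenium. What does Se8 carry on the left? It bears a methyl group, the oxygen O1 and the methylene carbon C9, and as drawn it is a stereocentre. Does any atom carry a formal charge? None does: the link between selenium and oxygen is written as a double bond. Now walk along the chain. C9 is bonded to Se8 and to C4, and it carries two hydrogens. And what sits on C4? It bears a cyclopropyl group, the hydrogen H4, one further hydrogen and C9. The cyclopropyl group is a three-membered ring of carbon atoms, and it stands unchanged on the right.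

Which bonds change? You can read them straight from the labels. H4-O1 forms, and H4 passes from carbon to the oxygen on selenium. H4-C4 breaks. C9-Se8 breaks, and the selenium parts from the chain. C4-C9 rises to a double bond, and Se8-O1 drops to a single bond. The right side holds two molecules: `C[Se]O`, with a hydroxyl group on selenium beside the methyl group, and `[CH2:9]=[CH:4]C1CC1`, vinylcyclopropane, whose new double bond has the ring on C4 and a methylene end at C9.

Gas phase, electronic energies, barriers from the reactant at its lowest located minimum; the geometries come from B3LYP-D3(BJ)/def2-SVP. 26.7 kcal/mol at M06-2X/def2-TZVP, 27.3 kcal/mol at ωB97M-V/def2-TZVP: this step's barrier moves by +0.6 kcal/mol between the two. The class's own record, 57 steps computed alike: a median move of +0.8 kcal/mol, eight of ten from +0.4 kcal/mol to +1.1 kcal/mol: this step lies inside that span. For a next step of this class computed alike: add the class's median to the barrier at M06-2X/def2-TZVP and allow for 0.4 kcal/mol: in eight of ten or more of these steps the sum lay that near the barrier at ωB97M-V/def2-TZVP. This step's own sum, 27.5 kcal/mol, misses its barrier at ωB97M-V/def2-TZVP by 0.2 kcal/mol: within the allowance; taken as it is, the barrier at M06-2X/def2-TZVP misses that at ωB97M-V/def2-TZVP by 0.6 kcal/mol; this step is one of the 57 steps counted.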